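`C=[C:8]([N:7]=O)[C:3](=C)[O:4]C`

Look at the ring of four atoms in which everything happens: at the saddle point the reacting atoms O4, C3, C8 and N7 form a ring of four atoms. Where do these atoms sit in the reactant `C=[C:8]([N:7]=O)[C:3](=C)[O:4]C`? C8 and C3 are neighbours in the carbon chain. C8 carries the nitroso nitrogen N7, and C3 carries the methoxy oxygen O4. Each of the two carbons also holds a terminal methylene group through a double bond.

Now read the products, `C[O:4][N:7]=O` and `C=[C:8]=[C:3]=C`. What has to change? O4-N7 forms, and this new bond ties the methoxy oxygen to the nitroso nitrogen. C8-N7 breaks and C3-O4 breaks, so both substituents leave the carbon chain, joined to each other as one molecule. C3-C8, drawn single in the reactant, rises to a double bond, and the four carbons are left as a chain of three cumulated double bonds. Count with me: one bond made, two bonds given up, one bond going from single to double, all in the same step.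

You see the bookkeeping; now you need energies, and an energy always belongs to some level. So here is the convention for everything that comes next: barriers are counted from the minimum at the reactant end of the path; unless something else is named they are given in electronic energy, in the gas phase, at B3LYP-D3(BJ)/def2-SVP. The saddle point and the minima on both sides of it were optimised at that level, and every other level named below is a single point on those structures.

How high is the climb to this four-membered arrangement? The calculation gives a barrier in electronic energy above the minimum at the reactant end of the path at B3LYP-D3(BJ)/def2-SVP in the gas phase that comes to 76.7 kcal/mol. And where does the path end? For the pair of products it gives a reaction energy in electronic energy between the minima at the two ends of the path at B3LYP-D3(BJ)/def2-SVP in the gas phase that comes to 38.3 kcal/mol.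

What happens if you take the dispersion term away? The calculation then gives a barrier in electronic energy above the minimum at the reactant end of the path at B3LYP/def2-SVP//B3LYP-D3(BJ)/def2-SVP in the gas phase that comes to 76.8 kcal/mol. Stated as a shift, at B3LYP-D3(BJ)/def2-SVP, in electronic energy, the D3(BJ) dispersion term moves the barrier, counted from the minimum at the reactant end of the path, by 0.1 kcal/mol, which counts as about the same. The reaction energy is then a reaction energy in electronic energy between the minima at the two ends of the path at B3LYP/def2-SVP//B3LYP-D3(BJ)/def2-SVP in the gas phase that comes to 36.8 kcal/mol.

Now we change both the functional and the basis set. What does the next level say of the same saddle point? The calculation gives a barrier in electronic energy above the minimum at the reactant end of the path at M06-2X/def2-TZVP//B3LYP-D3(BJ)/def2-SVP in the gas phase that comes to 91.2 kcal/mol. Against the geometry's own level, going from B3LYP-D3(BJ)/def2-SVP to M06-2X/def2-TZVP//B3LYP-D3(BJ)/def2-SVP, in electronic energy in the gas phase, raises the barrier, counted from the minimum at the reactant end of the path, by 14.5 kcal/mol. For the step as a whole it gives a reaction energy in electronic energy between the minima at the two ends of the path at M06-2X/def2-TZVP//B3LYP-D3(BJ)/def2-SVP in the gas phase that comes to 41.0 kcal/mol.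

One level is left. Here the calculation gives a barrier in electronic energy above the minimum at the reactant end of the path at ωB97M-V/def2-TZVP//B3LYP-D3(BJ)/def2-SVP in the gas phase that comes to 88.3 kcal/mol, and for the products a reaction energy in electronic energy between the minima at the two ends of the path at ωB97M-V/def2-TZVP//B3LYP-D3(BJ)/def2-SVP in the gas phase that comes to 40.5 kcal/mol. How does that barrier stand against the one we started with? By the calculation, going from B3LYP-D3(BJ)/def2-SVP to ωB97M-V/def2-TZVP//B3LYP-D3(BJ)/def2-SVP, in electronic energy in the gas phase, raises the barrier, counted from the minimum at the reactant end of the path, by 11.7 kcal/mol.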